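Let us look at what sits on the reacting atoms in `C=C[N:5]=[N+:9]=[N-:3].C[C:1](C)=[CH:7]C1CCC1>>C=C[N:5]1[N:9]=[N:3][C@@H:7](C2CCC2)[C:1]1(C)C`. On the azide side, N5 bears a vinyl group, N9 is the central nitrogen and N3 is the bare end. On the alkene side, C1 bears two methyl groups, while C7 bears one hydrogen and a cyclobutyl ring. The step drawn here, read from left to right, is a 1,3-dipolar cycloaddition of an azide to an alkene. The new bonds are N5-C1 and N3-C7, which close a five-membered ring. C1-C7 drops to a single bond, and N5-N9 drops to a single bond.

From the structures one would expect the cost to lie in bending the azide and pyramidalizing C1 and C7. The forecaster expected the vinyl group on N5 and the two methyl groups on C1 to meet on one side of the forming ring, and that meeting should push the barrier up. It reasoned that the alkene would be only weakly polarized, so no strong help should lower the barrier. The forecaster reasoned that trading two pi bonds for two sigma bonds and a ring would make the step clearly downhill. It expected that same meeting of groups to trim the energy released, and a partial loss of delocalisation in the azide should trim it as well.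

Before any energy goes on the board, we need one convention. The setting, unless another is named: electronic energy, ωB97M-V/def2-TZVP//B3LYP-D3(BJ)/def2-SVP, the gas phase, with a barrier measured from the separated molecules.

How high is the saddle point? We write down a 20.0 kcal/mol barrier above the separated molecules, in electronic energy at ωB97M-V/def2-TZVP//B3LYP-D3(BJ)/def2-SVP in the gas phase. The blind forecast of 24.0 kcal/mol for the barrier in electronic energy above the separated molecules at ωB97M-V/def2-TZVP//B3LYP-D3(BJ)/def2-SVP in the gas phase turned out 4.0 kcal/mol too high.

Now we go through the kinds of energy. Zero-point energy is the vibrational energy that a molecule keeps even at absolute zero. With that term included, we have a 20.7 kcal/mol barrier above the separated molecules, in electronic energy with zero-point energy at ωB97M-V/def2-TZVP//B3LYP-D3(BJ)/def2-SVP in the gas phase. Next on the board comes a 20.3 kcal/mol barrier above the separated molecules, in enthalpy at ωB97M-V/def2-TZVP//B3LYP-D3(BJ)/def2-SVP in the gas phase. Then we reach a 33.3 kcal/mol barrier above the separated molecules, in free energy (harmonic, 1 atm) at ωB97M-V/def2-TZVP//B3LYP-D3(BJ)/def2-SVP in the gas phase. Handling the low modes differently brings us to a 34.2 kcal/mol barrier above the separated molecules, in free energy (low modes after Grimme, 1 atm) at ωB97M-V/def2-TZVP//B3LYP-D3(BJ)/def2-SVP in the gas phase. Switching the standard state takes us to a 31.4 kcal/mol barrier above the separated molecules, in free energy (harmonic, 1 M) at ωB97M-V/def2-TZVP//B3LYP-D3(BJ)/def2-SVP in the gas phase. With both changes in place, we arrive at a 32.3 kcal/mol barrier above the separated molecules, in free energy (low modes after Grimme, 1 M) at ωB97M-V/def2-TZVP//B3LYP-D3(BJ)/def2-SVP in the gas phase.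

What about the method, with the geometries kept? The barrier in electronic energy above the separated molecules in the gas phase, always with the saddle point and the minima on both sides as optimised at B3LYP-D3(BJ)/def2-SVP, comes to 13.0 kcal/mol at B3LYP-D3(BJ)/def2-SVP, 18.8 kcal/mol at M06-2X/6-311+G(d,p), 18.6 kcal/mol at ωB97X-D/6-311+G(d,p) and 20.0 kcal/mol at ωB97M-V/def2-TZVP. Now we take the two steps away from the geometry's own method. In electronic energy in the gas phase, the change from B3LYP-D3(BJ)/def2-SVP to M06-2X/6-311+G(d,p)//B3LYP-D3(BJ)/def2-SVP raises the barrier, counted from the separated molecules, by 5.8 kcal/mol. In electronic energy in the gas phase, the change from B3LYP-D3(BJ)/def2-SVP to ωB97X-D/6-311+G(d,p)//B3LYP-D3(BJ)/def2-SVP raises the barrier, counted from the separated molecules, by 5.6 kcal/mol.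

Where does the step lead? The path closes with a -21.9 kcal/mol reaction energy between the minima at the two ends of the path, in electronic energy at B3LYP-D3(BJ)/def2-SVP in the gas phase. It also carries a -27.3 kcal/mol reaction energy between the minima at the two ends of the path, in electronic energy at ωB97M-V/def2-TZVP//B3LYP-D3(BJ)/def2-SVP in the gas phase. The step has a -32.6 kcal/mol reaction energy between the separate, relaxed molecules of the two sides, in electronic energy at ωB97M-V/def2-TZVP//B3LYP-D3(BJ)/def2-SVP in the gas phase. The blind forecast of -29.0 kcal/mol for the reaction energy in electronic energy between the separate, relaxed molecules of the two sides at ωB97M-V/def2-TZVP//B3LYP-D3(BJ)/def2-SVP in the gas phase turned out 3.6 kcal/mol too high.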